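In `[CH2:6]=[N+:1]=[N-:9].COC[C:8](C(=O)OC)=[CH2:4]>>COC[C@:8]1(C(=O)OC)[N:9]=[N:1][CH2:6][CH2:4]1`, C8 of the alkene carries a methyl ester group and a methoxymethyl group, and its double-bond partner C4 is a methylene end with two hydrogens. As drawn, from left to right, this step is a 1,3-dipolar cycloaddition of a diazo compound to an alkene. The other reactant is diazomethane: its methylene carbon C6 is doubly bonded to N1, which bears the formal positive charge, and N1 is doubly bonded to the terminal N9, which bears the formal negative charge. The product side holds one neutral molecule, a five-membered ring of three carbons and two nitrogens. Two bonds form: C6-C4 joins the methylene carbon of the diazo compound to the methylene end of the alkene, and N9-C8 joins the terminal nitrogen to the substituted alkene carbon. C6-N1 drops to a single bond, and C4-C8 drops to a single bond. In the ring, N9 and N1 are joined by a double bond, and neither bears a formal charge. C8 has four different neighbours, N9, C4, the ester carbon and the methoxymethyl carbon, and is drawn as a stereocentre of one configuration.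

The geometries come from B3LYP-D3(BJ)/def2-SVP and stay the same at both levels; all energies are electronic energies in the gas phase; reaction energies are differences between the separate, relaxed molecules of the two sides. This step's reaction energy reads -34.1 kcal/mol at M06-2X/def2-TZVP and -38.1 kcal/mol at ωB97M-V/def2-TZVP, a shift of -4.0 kcal/mol. Within the class, over 719 counted steps, the same change of level shifts the reaction energy by -4.3 kcal/mol in the median, by -4.9 kcal/mol to -3.6 kcal/mol in eight of ten; this step, one of those counted, lies inside that span. On a further step of the class, the reaction energy at ωB97M-V/def2-TZVP is estimated as the one at M06-2X/def2-TZVP less 4.3 kcal/mol, give or take 0.7 kcal/mol (how far the span above reaches from its median); it is the shift's spread that the margin measures: how near either level comes to the true value is another matter. For this step the rule yields -34.1 kcal/mol less 4.3 kcal/mol, that is -38.4 kcal/mol, where ωB97M-V/def2-TZVP gives -38.1 kcal/mol, 0.3 kcal/mol away, inside the margin.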